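Start with the groups on the reaction as drawn, `COC(=O)[C:1]1=[C:8](OC)[N:4](C)[C:9](=[O:5])[C:3]1=[O:6]>>COC(=O)[C:1](/[C:8](OC)=[N:4]/C)=[C:3]=[O:6].[C-:9]#[O+:5]`. The ring has five atoms: C1, C8, N4, C9 and C3. C1 carries the methyl ester group, C8 a methoxy group and N4 a methyl group. C9 and C3 are neighbouring carbonyl carbons of the ring, with O5 on C9 and O6 on C3. So C9 stands between the nitrogen and the ketone carbon, and it holds just its oxygen and those two ring bonds.

What leaves the ring? Look at the right side of the arrow: C9 and O5 appear as carbon monoxide. For that, C9 has to give up both its ring bonds, so N4-C9 breaks and C9-C3 breaks. Those are the two bonds lost, and no bond forms between atoms that were apart.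

Then what becomes of the atoms left behind? Walk along the chain and count bonds, as you would at the board. N4 has lost C9 and still holds its methyl group and C8, so N4-C8 rises to a double bond. C8 also carries the methoxy group, and carbon takes four bonds, so C1-C8 drops to a single bond. C1 keeps the ester group and now needs another bond, so C3-C1 rises to a double bond. C3 has lost C9 and keeps its double bond to O6, so it stands with two double bonds, one to C1 and one to O6: the central carbon of a ketene. On the departing fragment, C9-O5 ends as the triple bond of carbon monoxide.

So one ring gives two molecules in a single reaction step, with one saddle point between them and the reactant. How high does that saddle point stand?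

Each number in a solvent rests on single points at the gas-phase geometries, in electronic energy at B3LYP-D3(BJ)/def2-SVP, and is set against the gas phase; the barrier is counted from the minimum at the reactant end of the path; up to 0.5 kcal/mol counts as about the same. For this ring opening the calculation gives a barrier of 46.6 kcal/mol in the gas phase. In acetonitrile the conductor-like model raises the barrier by 5.9 kcal/mol and SMD raises it by 7.2 kcal/mol. In toluene the conductor-like model raises the barrier by 3.1 kcal/mol and SMD raises it by 4.6 kcal/mol. In the conductor-like model the barrier comes out 2.8 kcal/mol higher in acetonitrile than in toluene. Charges are IAO charges. The labelled atoms are the ring atoms C1, C3, C8, C9 and N4 and the carbonyl oxygens O5 and O6; at them N4-C9 and C9-C3 break, N4-C8 and C3-C1 rise to double bonds, C1-C8 drops to a single bond, and C9-O5 ends as a triple bond. At the transition state the labelled atoms bear 0.20 e less charge, signs aside, than at the reactant end of the path. In every 100 steps computed alike whose labelled atoms bear over 0.10 e less charge, signs aside, at the transition state, acetonitrile in the conductor-like model lowers the barrier in 31, raises it in 34 and leaves it about the same in 35: this step belongs to the 34 with the higher barrier; in SMD acetonitrile raises this step's barrier.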